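Start with what the drawings show. In `COC(=O)[C:4](C#N)=[N+:8]=[N-:1]` the carbon C4 carries a methyl ester group and a cyano group, and it is joined to N8, which bears a formal positive charge; the terminal N1 bears the formal negative charge. In `C1CC1[C:2]#[CH:6]` the alkyne carbon C2 carries a cyclopropyl ring, while C6 carries only a hydrogen. The product `COC(=O)[C@:4]1(C#N)[N:8]=[N:1][CH:6]=[C:2]1C1CC1` tells which ends meet. C4-C2 is a new bond, and N1-C6 is a new bond as well. C2-C6, drawn triple in the alkyne, is drawn double in the product, and C4-N8 drops to a single bond. The substituted carbon of the one molecule thus ends up next to the substituted carbon of the other, and C4 becomes a carbon with four different neighbours.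

At the saddle point the reacting atoms C4, N8, N1, C6 and C2 form a ring of five atoms, with the ester carbonyl group s-cis to the C4-N8 bond. The saddle point and the minima on both sides were optimised at B3LYP-D3(BJ)/def2-SVP in the gas phase; every other level named below is a single point on those structures.

What has to be known before a barrier for this step can be quoted? How high is it at the level of the geometry? What does each of the other levels make of it? And what does the reaction energy come to at each of them?

A convention comes before any number: what follows is electronic energy at B3LYP-D3(BJ)/def2-SVP in the gas phase wherever nothing else is named, with each barrier counted from the separated molecules.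

On the height of the saddle point, the barrier in electronic energy above the separated molecules in the gas phase, always with the saddle point and the minima on both sides as optimised at B3LYP-D3(BJ)/def2-SVP, comes to 15.0 kcal/mol at B3LYP-D3(BJ)/def2-SVP, 12.8 kcal/mol at B3LYP-D3(BJ)/6-31G(d) and 14.8 kcal/mol at PBE0-D3(BJ)/def2-SVP.

Next the energy between the two sides, level by level. The geometry's own level yields a reaction energy of -41.4 kcal/mol in electronic energy between the separate, relaxed molecules of the two sides at B3LYP-D3(BJ)/def2-SVP in the gas phase. With the other basis set the calculation finds a reaction energy of -45.5 kcal/mol in electronic energy between the separate, relaxed molecules of the two sides at B3LYP-D3(BJ)/6-31G(d)//B3LYP-D3(BJ)/def2-SVP in the gas phase. The third level returns a reaction energy of -49.3 kcal/mol in electronic energy between the separate, relaxed molecules of the two sides at PBE0-D3(BJ)/def2-SVP//B3LYP-D3(BJ)/def2-SVP in the gas phase.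

How far does the barrier differ against the geometry's own level? For the change of basis set, going from B3LYP-D3(BJ)/def2-SVP to B3LYP-D3(BJ)/6-31G(d)//B3LYP-D3(BJ)/def2-SVP, in electronic energy in the gas phase, lowers the barrier, counted from the separated molecules, by 2.2 kcal/mol. For the remaining level, going from B3LYP-D3(BJ)/def2-SVP to PBE0-D3(BJ)/def2-SVP//B3LYP-D3(BJ)/def2-SVP, in electronic energy in the gas phase, moves the barrier, counted from the separated molecules, by 0.2 kcal/mol, which counts as about the same.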